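`N#C[C:3]1=[C:2](C#N)[C@H:7]2[CH2:6][CH2:1][C@@H:11]1[CH:5]=[C:10]2c1cccc(Cl)c1`

Notes on this one, starting from the drawing: cyano groups sit on C2 and C3, a chlorophenyl group with its chlorine meta sits on C10, C5 carries one hydrogen, and C1 and C6 are plain methylene carbons, all in `N#C[C:3]1=[C:2](C#N)[C@H:7]2[CH2:6][CH2:1][C@@H:11]1[CH:5]=[C:10]2c1cccc(Cl)c1>>N#C[c:3]1[c:2](C#N)[cH:7][c:10](-c2cccc(Cl)c2)[cH:5][cH:11]1.[CH2:6]=[CH2:1]`.

As drawn, from left to right, this step is a retro-Diels-Alder loss of an alkene from a bicyclooctadiene to an arene.

The reactant has two bridgehead carbons, C7 and C11, each with one hydrogen, and three two-carbon bridges run between them. Any two bridges close a six-membered ring, and the skeleton holds eight ring carbons. One bridge is the alkene C2-C3, with a cyano group on each carbon. The second is the alkene C5-C10, with the aryl group on C10 and hydrogen on C5. The third is the saturated bridge C6-C1, two methylene carbons and nothing else. Connectivity to keep straight: C7 is bonded to C2, C10 and C6, and C11 is bonded to C3, C5 and C1. So the aryl group stands next to bridgehead C7. No bond inside the aryl ring or the cyano groups changes.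

Two bonds break: C7-C6 and C11-C1, the links that tie the saturated bridge to the bridgeheads. C1-C6 rises to a double bond, and that bridge leaves as ethene, with two methylene ends. In the same step, C7-C2, C7-C10, C3-C11 and C11-C5 gain double-bond character, while C2-C3 and C5-C10 drop from double bonds to ring bonds of the arene.

What is new in the product is a six-membered benzene ring, made of the four alkene carbons and the two bridgeheads. It bears the two cyano groups on neighbouring carbons and the chlorophenyl group on C10, para to the cyano group on C3, and C5, C7 and C11 each keep their one hydrogen.

In this class one molecule passes through the saddle point; level, geometries and harmonic frequencies: B3LYP-D3(BJ)/def2-SVP; an ideal gas, 298.15 K, 1 atm; barriers count from the reactant at its lowest located minimum.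

From electronic to Gibbs free energy a barrier adds three changes: zero-point energy, thermal enthalpy, and entropy times minus the temperature.

30.9 kcal/mol in electronic energy, 27.8 kcal/mol in free energy: a correction of -3.1 kcal/mol.

The entropy term alone comes to -0.5 kcal/mol: a single molecule keeps its translation and nearly all its rotation on the way to the saddle point.

In the 113 reactions counted for this class the median correction is -3.0 kcal/mol, four in five from -3.4 kcal/mol to -2.7 kcal/mol; here it lies inside that range.

What to try on a further reaction of the class: take off 3.0 kcal/mol, allow a margin of 0.4 kcal/mol; at least four cases in five stayed inside that.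

For this reaction the median correction gives 27.9 kcal/mol, the computed barrier 27.8 kcal/mol: a gap of 0.1 kcal/mol, inside the margin.

How often such an estimate holds was counted on some computed cases of the class; for further cases it may hold less often.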